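`C/[CH:8]=[CH:5]/[CH2:7][Se@:1](C)=[O:4]`

A methyl group sits on selenium and another on the alkene carbon C8 in the reaction as drawn, `C/[CH:8]=[CH:5]/[CH2:7][Se@:1](C)=[O:4]>>C[C@@H:8]([CH:5]=[CH2:7])[O:4][Se:1]C`. The step drawn here, read from left to right, is a [2,3]-sigmatropic rearrangement of an allylic sulfoxide or selenoxide (the Mislow-Evans type).

What does the reactant carry at its reacting atoms? Se1 holds three groups: a methyl group, the oxygen O4 by a double bond, and the methylene carbon C7 by a single bond. The drawing marks Se1 as a stereocentre. C7 bears two hydrogens and links Se1 to C5. C5 and C8 share a double bond, drawn trans, and each bears one hydrogen; C8 also bears the second methyl group. O4 is bonded to Se1 alone.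

How are the reacting atoms connected? They make up an open chain, O4, Se1, C7, C5, C8, and neither drawn molecule contains a ring. O4 and C8 stand at the two ends of that chain.

Which bonds change? C8-O4 forms, joining the two ends. C7-Se1 breaks. C5-C7 rises to a double bond, C8-C5 drops to a single bond, and Se1-O4 drops to a single bond. The methyl groups on Se1 and C8 keep their bonds in the same step. At the saddle point the reacting atoms Se1, O4, C8, C5 and C7 form a ring of five atoms.

What is new in the product `[CH2:7]=[CH:5][C@H:8](C)[O:4][Se:1]C`? C8 now bears O4 and is marked as a stereocentre, and the double bond stands at the end of the carbon chain. Se1 now has two single bonds, to O4 and to its methyl group.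

Barriers from the reactant at its lowest located minimum, in electronic energy, in the gas phase, on geometries optimised at B3LYP-D3(BJ)/def2-SVP. The barrier of this step: 9.2 kcal/mol at B3LYP/def2-SVP; 8.6 kcal/mol at B3LYP-D3(BJ)/def2-SVP; the move, -0.6 kcal/mol. That move has a median of -0.8 kcal/mol in its class (114 steps computed alike) and runs from -1.5 kcal/mol to +0.1 kcal/mol in eight of ten: this step lies inside that span. Add the class's median to a barrier at B3LYP/def2-SVP: in eight of ten or more of these steps the sum lay within 0.9 kcal/mol of the barrier at B3LYP-D3(BJ)/def2-SVP; on a next step of the class allow for as much. On this step itself 9.2 kcal/mol with the median added gives 8.4 kcal/mol, 0.2 kcal/mol from the 8.6 kcal/mol at B3LYP-D3(BJ)/def2-SVP: within that allowance; without the median added the miss is 0.6 kcal/mol; this step is itself among the 114 steps counted.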